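Two molecules take part, and the groups on their reacting atoms can be read straight off the drawing. In `CC(=O)[C:8]#[N+:4][N-:2]C` the three reacting atoms form a chain: C8, N4, N2. C8 carries an acetyl group. N2 carries a methyl group and the negative formal charge. N4, in the middle, carries the positive formal charge and no group of its own. As drawn, a triple bond joins C8 to N4, and a single bond joins N4 to N2.

In `C[C:3]#[C:7]CO` the reacting atoms are the two carbons of the triple bond, C3 and C7. C3 carries a methyl group. C7 carries a hydroxymethyl group, with its hydroxyl on the carbon next to C7.

The step as drawn is `CC(=O)[C:8]#[N+:4][N-:2]C.C[C:3]#[C:7]CO>>CC(=O)[c:8]1[n:4][n:2](C)[c:7](CO)[c:3]1C`.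

As drawn, from left to right, this step is a 1,3-dipolar cycloaddition of a nitrile imine to an alkyne.

Two bonds form, C8-C3 and N2-C7. The product as drawn contains a five-membered ring with two adjacent nitrogens. In that ring C8 keeps the acetyl group, N2 the methyl group, C3 its methyl group and C7 the hydroxymethyl group. The drawing thus joins the methyl-bearing alkyne carbon to the acetyl-bearing carbon, and the hydroxymethyl-bearing alkyne carbon to the methylated nitrogen.

The drawing leaves the path itself open. From here on, energies are given in electronic energy at B3LYP-D3(BJ)/def2-SVP in the gas phase and a barrier is counted from the complex of the two partners, unless something else is named. Throughout, the bond orders are of Wiberg's kind, in the IAO basis.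

Where on the path does the transition state stand? The transition state lies at 19% of the stretch of the path in which the bonds change. The atoms to look at there are C8 with C3, and N2 with C7: 19% into the stretch of the path in which the bonds change, the electronic energy at B3LYP-D3(BJ)/def2-SVP in the gas phase stands at 10.6 kcal/mol above the complex of the two partners; C8-C3 is 2.32 Å long (bond order 0.22), N2-C7 is 2.48 Å long (0.15).

How far have the two forming bonds come at this saddle point? Early or late is judged here by the bond orders: on average the two forming bonds have come 15% of their way at the transition state (early under 40%, late over 60%), which makes it early; the place on the way, in per cent of the stretch, is a second measure.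

How high does the saddle point stand? The step carries a 10.6 kcal/mol barrier in electronic energy above the complex of the two partners at B3LYP-D3(BJ)/def2-SVP in the gas phase. Beside it stands a 12.3 kcal/mol barrier in electronic energy above the complex of the two partners at ωB97M-V/def2-TZVP//B3LYP-D3(BJ)/def2-SVP in the gas phase.

The path has a single stage.

What has become of C8-C3 and N2-C7 at the midpoint of that stretch? 50% into the stretch of the path in which the bonds change, the electronic energy at B3LYP-D3(BJ)/def2-SVP in the gas phase stands at 8.0 kcal/mol below the complex of the two partners; C8-C3 is 1.79 Å long (bond order 0.78), N2-C7 is 2.19 Å long (0.51).

The point at 50% of that stretch is not the path's end: its energy stands 97.1 kcal/mol above the minimum at the product end of the path. The calculation gives a -105.1 kcal/mol reaction energy in electronic energy between the minima at the two ends of the path at B3LYP-D3(BJ)/def2-SVP in the gas phase.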